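`CC(=O)[C:6]#[N+:5][O-:4].c1ccc([C:9]#[CH:2])nc1`

Five atoms carry the change: C2, C9, O4, N5 and C6, which at the saddle point form a ring of five reacting atoms. Three of them come from `CC(=O)[C:6]#[N+:5][O-:4]`, where O4, N5 and C6 stand in a row, O4 with a formal negative charge, N5 with a formal positive one, and C6 bonded to the acetyl group. The other two come from `c1ccc([C:9]#[CH:2])nc1`, where C2 bears the hydrogen and C9 bears the pyridyl ring.

Which bonds must change to reach `CC(=O)[c:6]1[n:5][o:4][c:9](-c2ccccn2)[cH:2]1`? Two bonds form: C6-C2 closes between the two carbon ends, and O4-C9 closes between the oxygen and the substituted alkyne carbon. The drawn triple bonds of both reactants are gone in the product, where all five atoms belong to one ring.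

Where do the structures come from? The saddle point and the minima on both sides were optimised at B3LYP-D3(BJ)/def2-SVP in the gas phase. The two further levels are single points on those same structures.

How are the energies counted? The convention is this: unless something else is named, an energy here is an electronic energy at B3LYP-D3(BJ)/def2-SVP in the gas phase, and a barrier is counted from the separated molecules.

What is open, then? How far does the barrier of this step differ when the energy is taken at another level? And how does the reaction energy differ?

What does the level without the dispersion term and with the other basis set do? In the calculation, going from B3LYP-D3(BJ)/def2-SVP to B3LYP/6-31G(d)//B3LYP-D3(BJ)/def2-SVP, in electronic energy in the gas phase, raises the barrier, counted from the separated molecules, by 3.7 kcal/mol.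

What does the other functional with the basis set kept do? Here going from B3LYP-D3(BJ)/def2-SVP to PBE0-D3(BJ)/def2-SVP//B3LYP-D3(BJ)/def2-SVP, in electronic energy in the gas phase, moves the barrier, counted from the separated molecules, by 0.3 kcal/mol, which counts as about the same.

How high are the barriers themselves? Taken in the same order of levels, keeping the structures of the saddle point and of the minima on both sides as B3LYP-D3(BJ)/def2-SVP gave them, the barrier in electronic energy above the separated molecules in the gas phase is 4.2 kcal/mol at B3LYP-D3(BJ)/def2-SVP, 7.9 kcal/mol at B3LYP/6-31G(d) and 4.5 kcal/mol at PBE0-D3(BJ)/def2-SVP.

What of the energy set free on closing the ring? At the level of the geometries the computed value is a reaction energy in electronic energy between the separate, relaxed molecules of the two sides at B3LYP-D3(BJ)/def2-SVP in the gas phase that comes to -88.6 kcal/mol. The second level yields a reaction energy in electronic energy between the separate, relaxed molecules of the two sides at B3LYP/6-31G(d)//B3LYP-D3(BJ)/def2-SVP in the gas phase that comes to -86.4 kcal/mol. For the third level the single points give a reaction energy in electronic energy between the separate, relaxed molecules of the two sides at PBE0-D3(BJ)/def2-SVP//B3LYP-D3(BJ)/def2-SVP in the gas phase that comes to -96.5 kcal/mol.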